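`C/[CH:5]=[CH:6]/[CH:8]=[CH2:3].N#C/[CH:7]=[CH:4]\C#N`

Two carbon-carbon bonds have to be made in this step: C3-C7 forms and C5-C4 forms. The partners are the diene `[CH2:3]=[CH:8]/[CH:6]=[CH:5]/C` and the alkene `N#C/[CH:7]=[CH:4]\C#N`, which carries two cyano groups. In the drawn structures C3-C8 drops to a single bond, C6-C5 drops to a single bond, C7-C4 drops to a single bond, and C8-C6 rises to a double bond. The product `C[C@@H:5]1[CH:6]=[CH:8][CH2:3][C@@H:7](C#N)[C@H:4]1C#N` is a six-membered carbocycle with a methyl group on C5 and a cyano group on each of C7 and C4. At the saddle point the reacting atoms form a ring of six atoms, and the arrangement is exo.

How high is the barrier of this one saddle point? Which kind of energy is meant, and from which starting point is it counted?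

A convention is needed at this point: energies are given in electronic energy at ωB97M-V/def2-TZVP//B3LYP-D3(BJ)/def2-SVP in the gas phase, unless something else is named, and a barrier is counted from the separated molecules. On that footing the calculation finds a 16.0 kcal/mol barrier in electronic energy above the separated molecules at ωB97M-V/def2-TZVP//B3LYP-D3(BJ)/def2-SVP in the gas phase.

The kind of energy is varied next, with the starting point kept. Including the vibrational ground state leads to a 17.9 kcal/mol barrier in electronic energy with zero-point energy above the separated molecules at ωB97M-V/def2-TZVP//B3LYP-D3(BJ)/def2-SVP in the gas phase. The thermal terms then lead to a 17.0 kcal/mol barrier in enthalpy above the separated molecules at ωB97M-V/def2-TZVP//B3LYP-D3(BJ)/def2-SVP in the gas phase. The step to free energy is of another size: going from electronic energy to free energy (harmonic, 1 atm) at B3LYP-D3(BJ)/def2-SVP in the gas phase raises the barrier, counted from the separated molecules, by 14.8 kcal/mol. The computed value itself is a 30.8 kcal/mol barrier in free energy (harmonic, 1 atm) above the separated molecules at ωB97M-V/def2-TZVP//B3LYP-D3(BJ)/def2-SVP in the gas phase.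

In the treatment of low modes after Grimme, the entropy of every vibration is placed between that of a harmonic oscillator and that of a free rotor, moving toward the rotor as the vibration gets softer, while zero-point energy and enthalpy stay harmonic. With it the same saddle point has a 31.2 kcal/mol barrier in free energy (low modes after Grimme, 1 atm) above the separated molecules at ωB97M-V/def2-TZVP//B3LYP-D3(BJ)/def2-SVP in the gas phase. Changing the standard state of the harmonic value yields a 28.9 kcal/mol barrier in free energy (harmonic, 1 M) above the separated molecules at ωB97M-V/def2-TZVP//B3LYP-D3(BJ)/def2-SVP in the gas phase. With both changes in place, the result is a 29.3 kcal/mol barrier in free energy (low modes after Grimme, 1 M) above the separated molecules at ωB97M-V/def2-TZVP//B3LYP-D3(BJ)/def2-SVP in the gas phase.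

The other open matter is the starting point. How far apart do the two possible zeros lie? In the calculation, counted from the complex of the two partners the barrier in electronic energy at B3LYP-D3(BJ)/def2-SVP in the gas phase is 4.4 kcal/mol higher than counted from the separated molecules. The depth of the complex is no sharp number here: in a double-zeta basis close partners borrow each other's basis functions, and that lowers both the complex and the transition state by a few kcal/mol against the separated molecules. In free energy this second zero gives a 23.2 kcal/mol barrier in free energy (harmonic, 1 M) above the complex of the two partners at ωB97M-V/def2-TZVP//B3LYP-D3(BJ)/def2-SVP in the gas phase. Back in the kind of energy used at the outset, the optimised structures yield an 18.7 kcal/mol barrier in electronic energy above the complex of the two partners at ωB97M-V/def2-TZVP//B3LYP-D3(BJ)/def2-SVP in the gas phase.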